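Question: follow the step `COC(OC)[C:7]#[N+:4][N-:6]/[CH:8]=[N:3]/C>>COC(OC)[c:7]1[n:3](C)[cH:8][n:6][n:4]1` along its path, from the reactant end to the product end, and state where its transition state lies and how high its barrier is.

Answer: the bond that has to be made is C7-N3, and no bond is drawn as breaking. As drawn, from left to right, this step is a ring closure of an N-imidoyl nitrile imine to a 4H-1,2,4-triazole. In the reactant `COC(OC)[C:7]#[N+:4][N-:6]/[CH:8]=[N:3]/C` the atoms run as a chain from C7 through N4, N6 and C8 to N3. C7 carries the carbon with the two methoxy groups, and C7 and N4 are joined by a triple bond. N4 bears the positive formal charge and N6 the negative one. C8 bears a hydrogen and is joined to N3 by a double bond, and N3 carries the methyl group. C7 and N3 stand at the two ends of the chain, so C7-N3 closes the ring. The product `COC(OC)[c:7]1[n:4][n:6][cH:8][n:3]1C` holds a five-membered ring and bears no formal charges. The drawing asks for changes of order as well. C7-N4 is triple in the reactant and a ring bond in the product. N6-C8 gains double-bond character. C8-N3 is double in the reactant and a ring bond in the product.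

To follow the path, two conventions are needed. In this text, energies are given in electronic energy at B3LYP-D3(BJ)/def2-SVP in the gas phase and a barrier is counted from the minimum at the reactant end of the path, unless something else is named. Bond orders are Wiberg bond orders in the IAO basis.

Where does the transition state lie? The transition state comes at 16% of the stretch of the path in which the bonds change. Now take the atoms C7 and N3, the pair that closes the ring: 16% into the stretch of the path in which the bonds change, the electronic energy at B3LYP-D3(BJ)/def2-SVP in the gas phase stands at 6.9 kcal/mol above the minimum at the reactant end of the path; C7-N3 is 2.44 Å long (bond order 0.21). How high is the climb from the reactant end? The climb comes out as a 6.9 kcal/mol barrier above the minimum at the reactant end of the path, in electronic energy at B3LYP-D3(BJ)/def2-SVP in the gas phase. Beside it stands a 5.2 kcal/mol barrier above the minimum at the reactant end of the path, in electronic energy at ωB97M-V/def2-TZVP//B3LYP-D3(BJ)/def2-SVP in the gas phase. How far has the bond change come at the transition state? Judged by how far the bond change has come at the transition state, 12% (under 40% early, over 60% late), the transition state is early; the per cent of the stretch says where it lies on the way, which is another measure. Along the path the bonds change in one stage.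

At what point of the stretch does C7-N3 reach the middle of its change? C7-N3 has made half of its change by 54% of the stretch of the path in which the bonds change. Then look again at C7-N3: 75% into the stretch of the path in which the bonds change, the electronic energy at B3LYP-D3(BJ)/def2-SVP in the gas phase stands at 17.3 kcal/mol below the minimum at the reactant end of the path; C7-N3 is 1.70 Å long (bond order 0.93). The path goes on beyond the point at 75% of that stretch: the energy there is still 40.5 kcal/mol above the minimum at the product end of the path. The step closes with a reaction energy of -57.8 kcal/mol between the minima at the two ends of the path, in electronic energy at B3LYP-D3(BJ)/def2-SVP in the gas phase. With the geometries unchanged, a better level, ωB97M-V/def2-TZVP, gives this step a reaction energy of -64.8 kcal/mol.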